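Groups beside the moving bond first, and here is the molecule: `[O:1]([c:8]1[c:6]([cH:2]ccc1)-[c:5]1[c:4]2c(c(O)c([n:9]1)-c1nnc(o1)C)ncc[cH:3]2)C` The moving part is C6-C5, the single bond from a methoxy-bearing benzene ring to C5 of a fused pair of nitrogen-containing rings. Of the four atoms beside the axis, C4 belongs to a fused ring, N9 is bare, C8 bears a methoxy group and C2 bears a hydrogen. No bond forms or breaks: this is a rotation about the bond between two aromatic rings, through the flat form. In the flat form C8 lines up with N9, and C2 with C4. Also worth marking: H3 sits on the ring carbon bonded to C4, and the methoxy oxygen O1 hangs on C8. The hydroxy group and the oxadiazole ring sit on the far side of N9. Every number from here on has one origin. The energies and coordinates were taken from OrbMol v2, a neural network potential.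

The forecaster read the drawing as an aryl group at the crowded position of an isoquinoline-like naphthyridine, hindered on one side and only partly on the other. In the flat form, H2 pointed straight at H3, a hard contact that angle changes could only partly relieve, while O1 sat against N9 with lone pairs facing each other and no hydrogen bond to compensate. The methoxy methyl was taken to stay in the ring plane, pointing away, and to add little directly. Conjugation between the rings seemed too weak to offset either contact, yet strong enough to keep the start from going perpendicular, and the forecaster settled on a strongly twisted start. For the barrier, the forecaster began from a plain phenyl in this environment, set by the H2 to H3 contact, then added a further share for oxygen against nitrogen, oxygen being bulkier than a hydrogen and electrostatically unfavourable there. The hydroxy and oxadiazole groups beyond N9 were counted as hardly mattering, apart from taking a little electron density from N9.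

Now the calculation, with the forecast kept beside it. The potential imitates ωB97M-V/def2-TZVPD. Twist comes first on my checklist. At the outset the angle between the two ring planes is about 60°, at the top 11°, at the finish about 60°. The guess of 60° for the twist at the start met the computed value. Next, the contacts in the passage. At the top, where C8 meets N9, O1···N9 is down to 2.50 Å, and where C2 passes C4, H2···H3 closes to 1.63 Å at the top. At the top the dihedral angle C8-C6-C5-C4 comes to 167°. Then the axis and the ring angle, worth a glance. C6-C5 moves from 1.49 Å through 1.51 Å at the top to 1.49 Å. The angle C6-C5-N9 reads 115° at the top, against 117° at the outset and 117° at the finish. Energy last. The measure is gas-phase electronic energy, from the first minimum. The whole passage costs an 18.4 kcal/mol barrier. The path began from a single starting conformer. On the barrier the forecaster named 8.5 kcal/mol, which is 9.9 kcal/mol too low. One last line of bookkeeping: end minus start is 0.1 kcal/mol, too little to call one the lower. A note for the margin. The passage with C8 facing C4 was not computed.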